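`C[C:8](=[O:9])[CH:10]=[C:7]=[O:5].FC(F)(F)[C:6]#[CH:3]>>C[c:8]1[o:9][c:6](C(F)(F)F)[cH:3][c:7](=[O:5])[cH:10]1`

`C[C:8](=[O:9])[CH:10]=[C:7]=[O:5].CCO[C:6]#[CH:3]>>CCO[c:6]1[o:9][c:8](C)[cH:10][c:7](=[O:5])[cH:3]1`

Read from left to right, both reactions drawn here are of one class: each is a [4+2] cycloaddition of an alpha-oxoketene with an alkyne to a 4H-pyran-4-one.

Same in both the trifluoromethyl member and the ethoxy member: the alpha-oxoketene. Its chain runs O9, C8, C10, C7, with a methyl group on C8, a double bond between C8 and O9, a double bond between C10 and C7, and O5 double-bonded to C7. The other molecule is the alkyne, with a triple bond between C6 and C3; C3 carries a hydrogen. The bond changes are shared too: O9-C6 forms and C7-C3 forms. Two bonds form and none breaks. In the same step C8-C10 rises to a double bond, O9-C8 drops to a single bond, C10-C7 drops to a single bond, and C6-C3 drops to a double bond. The one changed group sits on C6: a trifluoromethyl group in the trifluoromethyl member, an ethoxy group, attached through its oxygen, in the ethoxy member. C6 is one end of the new O9-C6 bond, so the group stands directly on a reacting atom. Each product has a six-membered ring with one oxygen in it. That ring runs O9, C6, C3, C7, C10, C8, with O5 as the carbonyl oxygen on C7, the methyl group on C8 and the changed group on C6.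

The kind of energy and the level stay the same throughout: electronic energy, at B3LYP-D3(BJ)/def2-SVP; both members' barriers are counted from the separated molecules; one set of geometries, from the gas phase, serves both media; no lower barrier is named where the two lie within 1.0 kcal/mol.

The barriers in the gas phase are 14.7 kcal/mol for the trifluoromethyl member and 2.4 kcal/mol for the ethoxy member, a gap of 12.3 kcal/mol with the ethoxy member as the lower.

For the trifluoromethyl member the barrier in a conductor-like polarizable continuum model of toluene is 16.2 kcal/mol, for the ethoxy member it is 4.4 kcal/mol; the gap is 11.8 kcal/mol, and the lower barrier is the ethoxy member's.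

With the change of medium the trifluoromethyl member's barrier moves by +1.5 kcal/mol and the ethoxy member's by +2.0 kcal/mol; the ethoxy member's barrier less the trifluoromethyl member's makes a gap of -12.3 kcal/mol before the change and of -11.8 kcal/mol after, a move of 0.5 kcal/mol.

Across 299 counted pairs of 216 reactions in this class, 1.4 kcal/mol is the median size of a barrier's move and 0.2 kcal/mol that of a gap's; eight of ten gaps move by 0.4 kcal/mol or less; 196 of the pairs have a gap that is called in the gas phase: in the conductor-like model of toluene the order is kept in 181 of these, turned round in none and too close to call in 15; the count takes in this pair too.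

If a further pair of this class is in question, the estimate of the gap in the conductor-like model of toluene is the gap in the gas phase, to within 0.4 kcal/mol in eight cases of ten; the barriers themselves move at least twice as far: 1.4 kcal/mol in the median against 0.2 kcal/mol; none of these numbers says how accurate the continuum model is.

The gap of this pair moves by 0.5 kcal/mol, which lies beyond the 0.4 kcal/mol that covers eight cases of ten; the order of the two holds, with the ethoxy member the lower in the gas phase as in the conductor-like model of toluene.

How often such an estimate holds was counted on some computed cases of the class; for further cases it may hold less often.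

Outside that comparison, on the same geometries, the more reliable ωB97M-V/def2-TZVP gives gas-phase barriers of 22.7 kcal/mol for the trifluoromethyl member and 9.3 kcal/mol for the ethoxy member.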